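In `C[C:6](=O)[O:5]/[C:7](C)=[CH:4]\[C:9](c1ccc(C#N)cc1)=[O:1]>>C[C:6](=O)[O:1]/[C:9](c1ccc(C#N)cc1)=[CH:4]\[C:7](C)=[O:5]`, O1-C6 forms and O5-C6 breaks. As drawn, from left to right, this step is a 1,5-shift of an acyl group between the two oxygens of an enol ester of a 1,3-dicarbonyl compound.

What is the reactant? It is `C[C:6](=O)[O:5]/[C:7](C)=[CH:4]\[C:9](=[O:1])c1ccc(C#N)cc1`, built on a chain of three carbons, C7, C4 and C9, with an oxygen on each end. C7 carries a methyl group and O5, and a double bond joins it to C4, which carries one hydrogen. C9 carries O1 as a ketone oxygen and a benzene ring with a cyano group para to C9. O5 bears the acetyl group, whose carbonyl carbon is C6. As drawn, O5 and C9 stand cis across the C4-C7 double bond.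

What happens at C6? This atom changes its partner: O1-C6 forms and O5-C6 breaks in the same step. C6 keeps its methyl group and its doubly bonded oxygen.

What happens along the chain? C9-C4 rises to a double bond, and C4-C7 drops to a single bond. C7-O5 rises to a double bond, and O1-C9 drops to a single bond. The benzene ring, the cyano group and the two methyl groups lie outside the bonds that change.

What is new in the product? `C[C:7](=[O:5])/[CH:4]=[C:9](\[O:1][C:6](C)=O)c1ccc(C#N)cc1` is again an enol ester, with the acetyl group on O1 and the ketone at C7, beside its methyl group. As drawn, O1 and C7 stand cis across the new C9-C4 double bond.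

Counted from the reactant at its lowest located minimum: electronic energies, gas phase, geometries from B3LYP-D3(BJ)/def2-SVP throughout. The barrier of this step: 12.2 kcal/mol at B3LYP/def2-SVP; 12.1 kcal/mol at B3LYP-D3(BJ)/def2-SVP; the move, -0.1 kcal/mol. Of its class 208 steps are computed alike: for them that move has a median of -0.1 kcal/mol, and eight of ten lie between -1.8 kcal/mol and +0.3 kcal/mol: this step lies inside that span. A small median move, -0.1 kcal/mol: what counts on a next step of this class computed alike is the allowance, 1.7 kcal/mol around the barrier at B3LYP/def2-SVP with the median added: it held in eight of ten or more of these steps. On this step itself 12.2 kcal/mol with the median added gives 12.1 kcal/mol, 0.0 kcal/mol from the 12.1 kcal/mol at B3LYP-D3(BJ)/def2-SVP: within that allowance; with nothing added the two barriers lie 0.1 kcal/mol apart; this step is itself among the 208 steps counted.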